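How does this open-chain azide close into a ring, and how high is the barrier it has to cross?

Let us start at the reactant end of the path, where every bond still stands as drawn, and read the structures carefully. The whole step, with labels on the reacting atoms, is `C/[N:6]=[C:8](\c1ccncc1)[N:3]=[N+:1]=[N-:5]>>C[n:6]1[c:8](-c2ccncc2)[n:3][n:1][n:5]1`. As drawn, from left to right, this step is an azide-tetrazole ring closure.

Read the left side. C8 carries three neighbours: the pyridine ring, N6 through a double bond and N3 through a single bond. N6 also bears the methyl group. From N3 the azide chain runs through N1, which has the positive formal charge, to N5 at its end, which has the negative one.

Now read the right side. The product as drawn holds a five-membered ring of four nitrogens and one carbon, and the methyl group and the pyridine ring are its substituents. Compare the two sides atom by atom. N6 and N5 are joined on the right and apart on the left, so N6-N5 is the new bond that closes the ring. It is the one bond drawn as forming, and nothing is drawn as breaking. Four other connections, C8-N3, N6-C8, N3-N1 and N1-N5, join the same atoms on both sides and are drawn differently in the ring, as aromatic bonds.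

That leaves three open questions. How high is the barrier on the way to this ring? Where along the stretch of bond change does the transition state lie? And in how many stages do the bonds change?

For the numbers that come now, the level is B3LYP-D3(BJ)/def2-SVP in the gas phase and the energies are given in electronic energy, unless something else is named; a barrier is counted from the minimum at the reactant end of the path. The bond orders are of Wiberg's kind, in the IAO basis.

The pair to keep an eye on is N6 and N5, the two ends of the chain that have to join. On the climb, at 26% of the stretch of the path in which the bonds change the electronic energy at B3LYP-D3(BJ)/def2-SVP in the gas phase is 13.1 kcal/mol above the minimum at the reactant end of the path, with N6-N5 at 2.26 Å (bond order 0.27).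

Where is the top of the path, then? The transition state comes at 32% of the stretch of the path in which the bonds change. Judged by how far the bond changes have come, the transition state is early. The climb to that saddle point comes out as a 13.3 kcal/mol barrier in electronic energy above the minimum at the reactant end of the path at B3LYP-D3(BJ)/def2-SVP in the gas phase. Beside it stands a 13.9 kcal/mol barrier in electronic energy above the minimum at the reactant end of the path at ωB97M-V/def2-TZVP//B3LYP-D3(BJ)/def2-SVP in the gas phase.

As for the course of the change, along the path the bonds change in one stage.

Past the saddle point, go back to the same pair of atoms. How far along the stretch does their new bond reach its midpoint? N6-N5 is half changed at 59% of the stretch of the path in which the bonds change. Beyond that mark, at 76% of the stretch of the path in which the bonds change the electronic energy at B3LYP-D3(BJ)/def2-SVP in the gas phase is 1.9 kcal/mol above the minimum at the reactant end of the path, with N6-N5 at 1.68 Å (bond order 0.86). The point at 76% of that stretch is not the path's end: its energy stands 19.7 kcal/mol above the minimum at the product end of the path. The calculation gives a reaction energy of -17.8 kcal/mol in electronic energy between the minima at the two ends of the path at B3LYP-D3(BJ)/def2-SVP in the gas phase.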